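`C[C:1](C)=[C:8](N)[CH:4]=O`

We begin with the ring of four reacting atoms at the saddle point, C1, C8, C4 and H4, and we write the step beside it: `C[C:1](C)=[C:8](N)[CH:4]=O>>C[CH:1](C)[C:8](N)=[C:4]=O`. Let us read the two sides slowly. On the left, H4 is bonded to C4, the carbon of the aldehyde group; C8 carries the amino group and is double-bonded to C1, which bears two methyl groups. On the right, the former H4 is bonded to C1, and C4 has double bonds to C8 and to its oxygen. So C1-H4 forms and C4-H4 breaks. C8-C4 rises to a double bond, and C8-C1 drops to a single bond.

The structures of the saddle point and of the minima on both sides come from an optimisation at B3LYP-D3(BJ)/def2-SVP, and every other level on our board is a single point on those structures. That leaves us with open questions. How high is this saddle point above the reactant end of the path? How far does that height differ from one level to another? And what separates the two ends? What follows is electronic energy at B3LYP-D3(BJ)/def2-SVP in the gas phase wherever nothing else is named, with each barrier counted from the minimum at the reactant end of the path.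

We start with the differences, one level at a time, keeping the level of the optimisation as our reference. Going from B3LYP-D3(BJ)/def2-SVP to B3LYP/def2-SVP//B3LYP-D3(BJ)/def2-SVP, in electronic energy in the gas phase, moves the barrier, counted from the minimum at the reactant end of the path, by 0.2 kcal/mol, which counts as about the same. Now we take the next level on the board. Going from B3LYP-D3(BJ)/def2-SVP to M06-2X/def2-TZVP//B3LYP-D3(BJ)/def2-SVP, in electronic energy in the gas phase, raises the barrier, counted from the minimum at the reactant end of the path, by 4.4 kcal/mol. One level remains. Going from B3LYP-D3(BJ)/def2-SVP to ωB97M-V/def2-TZVP//B3LYP-D3(BJ)/def2-SVP, in electronic energy in the gas phase, raises the barrier, counted from the minimum at the reactant end of the path, by 2.6 kcal/mol.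

With the differences on the board, we write down the barriers themselves, in the same order, opening with the level of the optimisation. The calculation gives a 67.2 kcal/mol barrier in electronic energy above the minimum at the reactant end of the path at B3LYP-D3(BJ)/def2-SVP in the gas phase. Beside it we note a 67.0 kcal/mol barrier in electronic energy above the minimum at the reactant end of the path at B3LYP/def2-SVP//B3LYP-D3(BJ)/def2-SVP in the gas phase. The next entry is a 71.6 kcal/mol barrier in electronic energy above the minimum at the reactant end of the path at M06-2X/def2-TZVP//B3LYP-D3(BJ)/def2-SVP in the gas phase. Closing the column, we write a 69.8 kcal/mol barrier in electronic energy above the minimum at the reactant end of the path at ωB97M-V/def2-TZVP//B3LYP-D3(BJ)/def2-SVP in the gas phase.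

Now the two ends of the path, in the same order of levels. How far apart do the minima lie? For this gap we write a 14.9 kcal/mol reaction energy in electronic energy between the minima at the two ends of the path at B3LYP-D3(BJ)/def2-SVP in the gas phase. Next to it stands a 14.7 kcal/mol reaction energy in electronic energy between the minima at the two ends of the path at B3LYP/def2-SVP//B3LYP-D3(BJ)/def2-SVP in the gas phase. Then comes a 12.9 kcal/mol reaction energy in electronic energy between the minima at the two ends of the path at M06-2X/def2-TZVP//B3LYP-D3(BJ)/def2-SVP in the gas phase. The final entry is a 12.4 kcal/mol reaction energy in electronic energy between the minima at the two ends of the path at ωB97M-V/def2-TZVP//B3LYP-D3(BJ)/def2-SVP in the gas phase.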